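The forecaster's first thought came from this drawing: `c1c(C(N[C@H](C(=O)O)/C=C/OC)=O)ccc(c1)-[c:9]1[n:5][n:6][c:7]([n:1][n:3]1)C.[CH:4](=[CH2:2])OC>>O=C(c1ccc(cc1)[C@:9]12[N:3]=[N:1][C@@:7]([N:6]=[N:5]2)([C@@H:4](OC)[CH2:2]1)C)N[C@H](C(=O)O)/C=C/OC`. As drawn, the step is a cycloaddition of an alkene to a tetrazine, as far as the bicycle that still holds nitrogen. The forecaster pictured the tetrazine as an electron-poor partner and the methyl vinyl ether as an electron-rich one. The forecaster saw the structures, the changing bonds, the method and the questions, and no number.

The tetrazine of the substrate is a six-membered ring. Its atoms run C9, N3, N1, C7, N6 and N5, with the aryl group on C9 and the methyl group on C7. The methyl vinyl ether joins C2, a methylene end, to C4, which bears the methoxy group. In the product C9 is bonded to C2 and C7 is bonded to C4, so that C2 and C4 bridge the two ring carbons. C2-C4 turns into a single bond there, and N3-N1 and N6-N5 each rise to a double bond.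

The forecaster reasoned that the methoxy group would push electron density onto C2. C2 should therefore be the nucleophilic end of the alkene and should attack C9. It reasoned that the aryl group on C9 would be mildly withdrawing and could help stabilise negative charge developing in the ring. It reasoned that C4 would be held back by its methoxy group. The forecaster judged C7 to be the less electrophilic ring carbon because of its donating methyl group. It thought that a contact between the methoxy and methyl groups would work against this pairing. C9-C2 should therefore be the shorter new bond at the saddle point, and C7-C4 should be clearly longer.

The forecaster expected the low-lying acceptor orbital of the tetrazine to be well matched to an enol ether. It reasoned that the cost of disturbing the ring, the methyl donor and the partly lost aryl conjugation at C9 would limit the reactivity. It thought that dispersion attraction between the partners would lower the value substantially.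

Now the energy of the step. Energies and structures stem from OrbMol v2, which is a neural network potential. The potential was trained to match ωB97M-V with def2-TZVPD. Geometries and energies both carry a correction from a small network trained on like steps at the potential's target DFT level. Barriers count from the separated molecules, in gas-phase electronic energy. This step has a barrier of 15.9 kcal/mol. The blind guess of 11.0 kcal/mol for the barrier ended up 4.9 kcal/mol too low. For the step as a whole the computation returns an energy change of -16.5 kcal/mol, between the separated, relaxed molecules of both sides. A single starting conformer lies behind the barrier.

The bonds of the reacting atoms come next. The charges and the Wiberg bond orders were computed with GFN2-xTB. Within the tetrazine ring the saddle point shows N3-N1 with a bond order of 1.56 at the transition state and N6-N5 with a bond order of 1.54. Around C9 the picture holds C9-N3 with a bond order of 1.17 and C9-N5 with a bond order of 1.19. Around C7 it holds N1-C7 with a bond order of 1.24 and C7-N6 with a bond order of 1.24. The alkene of the methyl vinyl ether has C2-C4 with a bond order of 1.43. The two new bonds appear as C9-C2 with a bond order of 0.41 and C7-C4 with a bond order of 0.26.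

Distances complete the account. The product has C9-C2 measuring 1.55 Å at the end of the path and a C7-C4 distance of 1.56 Å in the path's last minimum. The saddle point has C9-C2 of length 1.99 Å. The forecast of 2.08 Å for C9-C2 proved 0.09 Å too long. For the other new bond the calculation finds C7-C4 measuring 2.20 Å in the transition state. The forecast of 2.42 Å for C7-C4 was 0.22 Å too long.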